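How do I read `C[CH2:1][NH:5][CH3:6]>>C[CH-:1][NH+:5]=[CH2:6].[H][H]`, and what barrier do two kinds of calculation give for it?

Start with the bonds that have to be made and broken: H1-H6 is the new bond, while C1-H1 and C6-H6 are lost. The bonds that change in this step: a hydrogen-hydrogen bond forms, two carbon-hydrogen bonds break and a carbon-nitrogen single bond becomes a double bond; the members of its class, steps that start from one molecule, drawn from two public data sets and recomputed here, share this pattern. Of a structure only the changing bonds, and which of them have an atom in common, decide on membership; 7 non-hydrogen atoms is the largest member's size.

The reactant is a secondary amine: nitrogen N5 carries an ethyl group, a methyl group and one hydrogen. C1 is the methylene carbon of the ethyl group, and it bears the terminal methyl group, N5, H1 and one further hydrogen. C6 is the carbon of the methyl group on N5, and it bears H6 and two further hydrogens. The two hydrogens that leave stand on different carbons, and both of these carbons are bonded to N5, so H1, C1, N5, C6 and H6 make a chain. At the saddle point these reacting atoms form a ring of five atoms. New in the products are the hydrogen molecule, made of H1 and H6, and the double bond that C6-N5 rises to. C6 now bears two hydrogens, N5 bears one hydrogen and a formal positive charge, and C1 bears one hydrogen, the methyl group and a formal negative charge.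

Both barriers are electronic energies in the gas phase, counted from the minimum at the reactant end of the path, on geometries from B3LYP-D3(BJ)/def2-SVP. The barrier of this step: 68.2 kcal/mol at B3LYP/def2-SVP; 66.2 kcal/mol at B3LYP-D3(BJ)/def2-SVP; the move, -2.0 kcal/mol. In its class, 49 steps computed alike, the same change comes to -1.6 kcal/mol in the median and to between -2.1 kcal/mol and -1.2 kcal/mol in eight of ten: this step lies inside that span. The rule to carry over to a next step of this class computed alike: barrier at B3LYP/def2-SVP plus the class's median gives the barrier at B3LYP-D3(BJ)/def2-SVP, within 0.5 kcal/mol for eight of ten or more of the steps counted. Left as it stands, this step's 68.2 kcal/mol at B3LYP/def2-SVP lies 2.0 kcal/mol from its barrier at B3LYP-D3(BJ)/def2-SVP; once the median is added the distance is 0.4 kcal/mol (the sum: 66.6 kcal/mol): within the allowance. This step is one of the 49 steps counted.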